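We begin at the reactant end of the path, with every bond still as drawn on the left of the board: `c1csc([C:2]#[N+:3][O-:1])c1.F[CH:4]=[CH2:5]>>F[C@H:4]1[O:1][N:3]=[C:2](c2cccs2)[CH2:5]1`. The step drawn here, read from left to right, is a 1,3-dipolar cycloaddition of a nitrile oxide to an alkene.

Left of the arrow stand the two partners. In the nitrile oxide, C2 carries the thiophene ring and is drawn triple-bonded to N3, which bears a formal plus charge and is joined to O1, which bears a formal minus charge. In the alkene, C4 carries the fluorine and one hydrogen, C5 is a methylene end, and a double bond joins the two. Right of the arrow stands one molecule with a new ring of five atoms. Walking round that ring we pass O1, N3, C2, C5 and C4, with the thiophene ring still on C2 and the fluorine still on C4. Two bonds form, C2-C5 and O1-C4. C5-C4 drops to a single bond, and C2-N3 is drawn double on the right. That is what the drawing tells us, and from here on we need the calculation.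

As we read the calculation, unless the sentence names something else, read every energy as electronic energy at B3LYP-D3(BJ)/def2-SVP in the gas phase and every barrier as measured from the complex of the two partners. The bond orders are of Wiberg's kind, in the IAO basis.

Where on the path does the transition state lie? The transition state lies at 29% of the stretch of the path in which the bonds change. At that place we look at the two atom pairs that are to be joined, C2 with C5 and O1 with C4. 29% of the way along the stretch of the path in which the bonds change, the electronic energy at B3LYP-D3(BJ)/def2-SVP in the gas phase lies 14.6 kcal/mol above the complex of the two partners; C2-C5 measures 2.21 Å (bond order 0.29), O1-C4 measures 2.36 Å (0.20).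

How far have the two forming bonds come at the transition state? Early or late is judged here by the bond orders: on average the two forming bonds have come 25% of their way at the transition state (early under 40%, late over 60%), which makes it early; the place on the way, in per cent of the stretch, is a second measure.

And how high is the climb to that transition state? The calculation has a barrier of 14.6 kcal/mol at B3LYP-D3(BJ)/def2-SVP in the gas phase, in electronic energy, above the complex of the two partners. Beside it stands a barrier of 17.3 kcal/mol at ωB97M-V/def2-TZVP//B3LYP-D3(BJ)/def2-SVP in the gas phase, in electronic energy, above the complex of the two partners. Along the path the bonds change in one stage.

We now go on along the path and return to C2-C5 and O1-C4, the two bonds of the new ring that the drawing marks as forming. 100% of the way along the stretch of the path in which the bonds change, the electronic energy at B3LYP-D3(BJ)/def2-SVP in the gas phase lies 39.0 kcal/mol below the complex of the two partners; C2-C5 measures 1.54 Å (bond order 0.98), O1-C4 measures 1.53 Å (0.89). The path goes on beyond the point at 100% of that stretch: the energy there is still 7.1 kcal/mol above the minimum at the product end of the path. The step carries a -46.1 kcal/mol reaction energy at B3LYP-D3(BJ)/def2-SVP in the gas phase, in electronic energy, between the minima at the two ends of the path. With the geometries unchanged, a better level, ωB97M-V/def2-TZVP, gives this step a reaction energy of -55.4 kcal/mol.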